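`CCC[S@@:4](=O)CC.C[C:2](=[O:7])[O:5][OH:8]`

S4-O8 and H8-O7 have to be made, and O8-H8 and O8-O5 have to be broken, in the reaction `CCC[S@@:4](=O)CC.C[C:2](=[O:7])[O:5][OH:8]>>CCC[S@@:4](=O)(CC)=[O:8].C[C:2]([OH:7])=[O:5]`. The step drawn here, read from left to right, is an oxidation of a sulfoxide to a sulfone by a peracid. The barrier is computed for the neutral sulfoxide and the neutral peracid in the gas phase, so it gives no rate, and this step alone does not show how a sulfoxide compares with its sulfide.

What are the two molecules? The sulfoxide `CCC[S@@:4](=O)CC` has S4 bearing one doubly bonded oxygen, a propyl group and an ethyl group, and its configuration at S4 is drawn as defined. The peracid `C[C:2](=[O:7])[O:5][OH:8]` has C2 bearing a methyl group, a double bond to O7 and a single bond to O5, and the chain runs on from O5 to O8 and ends in H8.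

What happens at O8? O8 forms the new bond to S4, while O8-O5 and O8-H8 break.

Where does H8 go? H8 forms the new bond to O7, the oxygen drawn double to C2.

What is new in the products? The sulfone `CCC[S:4](=O)(=[O:8])CC` has S4 bearing two doubly bonded oxygens, one of them O8. In acetic acid `C[C:2](=[O:5])[OH:7]`, C2-O7 drops to a single bond, O5-C2 rises to a double bond, and O7 bears the former H8.

Both barriers are electronic energies in the gas phase, counted from the separated molecules, on geometries from B3LYP-D3(BJ)/def2-SVP. 19.3 kcal/mol at M06-2X/def2-TZVP, 16.1 kcal/mol at ωB97M-V/def2-TZVP: this step's barrier moves by -3.2 kcal/mol between the two. That move has a median of -3.4 kcal/mol in its class (44 steps computed alike) and runs from -3.8 kcal/mol to -3.1 kcal/mol in eight of ten: this step lies inside that span. For a next step computed alike expect the barrier at ωB97M-V/def2-TZVP within 0.4 kcal/mol of its barrier at M06-2X/def2-TZVP plus the class's median: the sum lay that near in eight of ten or more of the steps counted. This step itself: 19.3 kcal/mol at M06-2X/def2-TZVP against 16.1 kcal/mol at ωB97M-V/def2-TZVP, 3.2 kcal/mol apart; with the median added 15.9 kcal/mol, 0.2 kcal/mol apart: within the allowance. The 44 steps counted do not include this step.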